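Of the three bonds that form or break in this step, which one gets going first? We put the step on the board: `c1coc([C:5]#[C:8][CH2:7][B:2]2OCCO2)c1.FC[CH:4]=[O:1]>>FC[C@H:4]([C:5](c1ccco1)=[C:8]=[CH2:7])[O:1][B:2]1OCCO1`. As drawn, from left to right, this step is a propargylboration of an aldehyde, in which the far end of the triple bond takes the carbonyl carbon over a ring of six. Partner A is `[C:8](#[C:5]c1ccco1)[CH2:7][B:2]1OCCO1`, which bears B2, C5, C7 and C8, and partner B is `[O:1]=[CH:4]CF`, which bears O1 and C4.

Let us read the drawing. In partner A, C5 bears a furan ring and is triply bonded to C8. C8 is joined to the methylene carbon C7, and C7 carries B2, which sits in a five-membered ring with two oxygens. In partner B, C4 is the carbonyl carbon, and it carries a fluoromethyl group. Two bonds must form, C5-C4 and B2-O1, and one must break, C7-B2. In the product, C5-C8 and C8-C7 are double bonds and O1-C4 is a single bond.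

So the questions on the board are these. How far has each bond come at the transition state? Is there any stopping point along the way? Which partner gives electrons, and what does bending each partner cost?

Take the breaking bond at the outset: the path opens with C7-B2 at 1.58 Å at the reactant end of the path. The saddle point, where the reacting atoms form a ring of six, has lengths of 2.19 Å for C5-C4 and 1.53 Å for B2-O1 and 1.76 Å for C7-B2 at the transition state. By bond order is meant the Wiberg bond order in the IAO basis, by charge the IAO charge, at B3LYP-D3(BJ)/def2-SVP. In the calculation, B2-O1 has made 64% of its change in bond order at the transition state, while C5-C4 has made 31% of its change in bond order. For the third bond, C7-B2 has made 31% of its change in bond order. As for the sequence, along the path B2-O1 changes before C5-C4, and along the path C7-B2 lags behind B2-O1. Where does that place the saddle point? This is a central transition state. And the stopping point? The path runs in one stage.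

Now the electrons. Partner B has given up 0.10 e of charge at the transition state, and partner A has taken up 0.10 e of charge at the transition state.

Next, the cost of bending. The setting, unless another is named: electronic energy, PBE0-D3(BJ)/def2-TZVP//B3LYP-D3(BJ)/def2-SVP, the gas phase, with a barrier measured from the complex of the two partners. In the calculation, the electronic distortion energy of partner B at B3LYP-D3(BJ)/def2-SVP in the gas phase, 10.4 kcal/mol, is smaller than that of partner A, 42.0 kcal/mol. Set against this stands an electronic interaction energy of -54.2 kcal/mol between the two distorted partners at the transition state at B3LYP-D3(BJ)/def2-SVP in the gas phase.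

How high is the pass? The computed climb is a barrier of 9.6 kcal/mol at PBE0-D3(BJ)/def2-TZVP//B3LYP-D3(BJ)/def2-SVP in the gas phase, in electronic energy, above the complex of the two partners. And where does the step end? It ends with a reaction energy of -32.9 kcal/mol at PBE0-D3(BJ)/def2-TZVP//B3LYP-D3(BJ)/def2-SVP in the gas phase, in electronic energy, between the minima at the two ends of the path.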